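`C[C:1]#[N+:9][CH-:3]/[CH:8]=[C:6](/c1ccc(F)cc1)[CH3:4]`

Two methyl groups stand at the ends of the reactant's chain of atoms. One of them is attached to C1, the nitrile carbon, which is triple-bonded to the positively charged N9. The other is C4, attached to C6, and C6 also carries a para-fluorophenyl group and a double bond to C8. C8 in turn is joined to C3, the negatively charged carbon bonded to N9. H4 is one of the three hydrogens on C4. The reaction as drawn is `C[C:1]#[N+:9][CH-:3]/[CH:8]=[C:6](/c1ccc(F)cc1)[CH3:4]>>C/[CH:1]=[N:9]/[CH:3]=[CH:8]\[C:6](c1ccc(F)cc1)=[CH2:4]`.

Reading across the arrow, H4-C4 breaks and H4-C1 forms in the same step. C4-C6 rises to a double bond, C8-C3 rises to a double bond, C1-N9 drops from a triple to a double bond, and C6-C8 drops to a single bond. The step drawn here, read from left to right, is a [1,6] shift of hydrogen from a methyl group, cis to the dipole on the far carbon of the vinyl group, to the nitrile carbon of a C-vinyl nitrile ylide, giving a 2-azatriene.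

The saddle point and the minima on both sides were optimised at B3LYP-D3(BJ)/def2-SVP in the gas phase, and each of four other levels is a single point on those geometries. How high does the saddle point stand above the reactant, and what does each single point do to that number? The discussion here concerns this one saddle point and gives no ranking of the levels. To begin, unless the sentence names something else, read every energy as electronic energy at B3LYP-D3(BJ)/def2-SVP in the gas phase and every barrier as measured from the reactant at its lowest located minimum.

The shifts come ahead of the barriers themselves. For the first single point, from B3LYP-D3(BJ)/def2-SVP to B3LYP/6-31G(d)//B3LYP-D3(BJ)/def2-SVP the barrier, counted from the reactant at its lowest located minimum, rises by 2.0 kcal/mol; both barriers are in electronic energy in the gas phase. For the second, from B3LYP-D3(BJ)/def2-SVP to B3LYP-D3(BJ)/def2-TZVP//B3LYP-D3(BJ)/def2-SVP the barrier, counted from the reactant at its lowest located minimum, rises by 1.1 kcal/mol; both barriers are in electronic energy in the gas phase. The third brings a further case: from B3LYP-D3(BJ)/def2-SVP to M06-2X/def2-TZVP//B3LYP-D3(BJ)/def2-SVP the barrier, counted from the reactant at its lowest located minimum, rises by 3.0 kcal/mol; both barriers are in electronic energy in the gas phase. For the fourth, from B3LYP-D3(BJ)/def2-SVP to PBE0-D3(BJ)/def2-TZVP//B3LYP-D3(BJ)/def2-SVP the barrier, counted from the reactant at its lowest located minimum, moves by 0.8 kcal/mol: the two values count as about the same; both barriers are in electronic energy in the gas phase.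

Now the barriers, level by level. In the calculation, with the saddle point and the minima on both sides kept as optimised at B3LYP-D3(BJ)/def2-SVP, the barrier in electronic energy above the reactant at its lowest located minimum in the gas phase comes to 12.3 kcal/mol at B3LYP-D3(BJ)/def2-SVP, 14.3 kcal/mol at B3LYP/6-31G(d), 13.4 kcal/mol at B3LYP-D3(BJ)/def2-TZVP, 15.3 kcal/mol at M06-2X/def2-TZVP and 11.5 kcal/mol at PBE0-D3(BJ)/def2-TZVP.

There remains the energy of the whole step, from the reactant to the product. The optimised minima give a reaction energy of -18.9 kcal/mol in electronic energy between the reactant and the product, each at its lowest located minimum at B3LYP-D3(BJ)/def2-SVP in the gas phase. The first two single points give a reaction energy of -16.0 kcal/mol in electronic energy between the reactant and the product, each at its lowest located minimum at B3LYP/6-31G(d)//B3LYP-D3(BJ)/def2-SVP in the gas phase and a reaction energy of -20.3 kcal/mol in electronic energy between the reactant and the product, each at its lowest located minimum at B3LYP-D3(BJ)/def2-TZVP//B3LYP-D3(BJ)/def2-SVP in the gas phase. The other two give a reaction energy of -23.1 kcal/mol in electronic energy between the reactant and the product, each at its lowest located minimum at M06-2X/def2-TZVP//B3LYP-D3(BJ)/def2-SVP in the gas phase and a reaction energy of -19.8 kcal/mol in electronic energy between the reactant and the product, each at its lowest located minimum at PBE0-D3(BJ)/def2-TZVP//B3LYP-D3(BJ)/def2-SVP in the gas phase.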